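`CC(=O)OC[C:7](=[CH2:2])[CH2:6][S:9][C:8]#[N:1]`

Student: Can you take me through what happens to the bonds when this allylic compound rearranges?

Tutor: Start with the ring of six reacting atoms at the transition state: N1, C8, S9, C6, C7 and C2, labelled in `CC(=O)OC[C:7](=[CH2:2])[CH2:6][S:9][C:8]#[N:1]>>CC(=O)OC[C:7]([CH2:2][N:1]=[C:8]=[S:9])=[CH2:6]`. Read the left side along that chain. N1 is triply bonded to C8, C8 is bonded to S9, S9 to the methylene carbon C6, and C6 to C7, and C7 carries a double bond to the methylene end C2. The ester group hangs on C7 through another methylene, outside the ring, and it stays on C7 on both sides of the drawing. On the right side, C7 carries a double bond to C6, and C2 links C7 to the nitrogen of the isothiocyanate group. So the drawing asks for one new bond, N1-C2, and one broken bond, S9-C6. As drawn, C8-S9 rises to a double bond, C6-C7 rises to a double bond, C7-C2 drops to a single bond, and N1-C8 goes from triple to double.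

The step drawn here, read from left to right, is a [3,3]-sigmatropic rearrangement of an allylic cyanate or thiocyanate to an isocyanate or isothiocyanate.

That leaves some open questions about the path, and we can take them in its own direction, from the reactant end toward the product end. For the numbers ahead, energies are given in electronic energy at B3LYP-D3(BJ)/def2-SVP in the gas phase and a barrier is counted from the minimum at the reactant end of the path, unless something else is named. The bond orders are of Wiberg's kind, in the IAO basis.

Where does the transition state lie? The transition state lies at 45% of the stretch of the path in which the bonds change. The two forming and breaking bonds have made 47% of their change in bond order at the transition state, on average: by that measure (under 40% early, over 60% late) it is central; where it lies on the way, in per cent of the stretch, is another measure.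

How high is the climb to it? The path has a barrier that comes to 18.4 kcal/mol in electronic energy above the minimum at the reactant end of the path at B3LYP-D3(BJ)/def2-SVP in the gas phase. Beside it stands a barrier that comes to 26.3 kcal/mol in electronic energy above the minimum at the reactant end of the path at ωB97M-V/def2-TZVP//B3LYP-D3(BJ)/def2-SVP in the gas phase.

Do N1-C2 and S9-C6 change together, or one after the other? Along the path N1-C2 lags behind S9-C6. Along the path the bonds change in one stage.

Now look at the atoms themselves. For N1-C2 and S9-C6, the point at 49% of the stretch of the path in which the bonds change has an electronic energy at B3LYP-D3(BJ)/def2-SVP in the gas phase of 18.2 kcal/mol above the minimum at the reactant end of the path, with 2.08 Å for N1-C2 (bond order 0.37), 2.61 Å for S9-C6 (0.29).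

Back at N1 and C2, and at S9 and C6, the point at 97% of that stretch has an energy of -1.3 kcal/mol, with 1.50 Å for N1-C2 (bond order 0.91), 3.17 Å for S9-C6 (0.02).

At 97% of that stretch the path is not yet at its end: the energy there lies 10.7 kcal/mol above the minimum at the product end of the path. The step has a -12.0 kcal/mol reaction energy in electronic energy between the minima at the two ends of the path at B3LYP-D3(BJ)/def2-SVP in the gas phase. On the same geometries the more reliable ωB97M-V/def2-TZVP gives this step a reaction energy of -4.2 kcal/mol.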